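Question: for the addition of `C=C[C:4]#[N+:1][O-:9]` to `C[C:8](C)=[CH:6]Cl`, follow the computed path from the pair of partners to the ring product, and state where the transition state lies and how high the barrier is.

Two bonds have to be made. C4-C6 forms between the carbon of the nitrile oxide unit and the alkene carbon that bears chlorine. O9-C8 forms between the terminal oxygen and the alkene carbon that carries the two methyl groups. No bond is broken outright. The triple bond C4-N1 drops to a double bond, and the double bond C6-C8 drops to a single bond. The labelled equation is `C=C[C:4]#[N+:1][O-:9].C[C:8](C)=[CH:6]Cl>>C=C[C:4]1=[N:1][O:9][C:8](C)(C)[C@H:6]1Cl`. In the first partner, `C=C[C:4]#[N+:1][O-:9]`, a vinyl group is attached to C4, N1 carries the formal positive charge and O9 the formal negative one. In the second partner, `C[C:8](C)=[CH:6]Cl`, C6 holds one hydrogen and the chlorine. In the product, `C=C[C:4]1=[N:1][O:9][C:8](C)(C)[C@H:6]1Cl`, both formal charges are gone, and C4, N1, O9, C8 and C6 make up a five-membered ring in which C6 has become a stereocentre. The reacting atoms at the saddle point likewise form a ring of five atoms.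

The structures leave several things open. How long are the two new bonds at the reactant end of the path, and how long at the product end? Where between these ends does the energy reach its top? How high is that top? Does an intermediate interrupt the route?

Two conventions come in ahead of any number. On the bonds, bond orders are Wiberg bond orders in the IAO basis. On the energies, unless something else is named, an energy here is an electronic energy at B3LYP-D3(BJ)/def2-SVP in the gas phase, and a barrier is counted from the complex of the two partners.

Start at the reactant end and look at the two gaps that must close, carbon to carbon and oxygen to carbon: at 2% of the stretch of the path in which the bonds change the electronic energy at B3LYP-D3(BJ)/def2-SVP in the gas phase is 12.1 kcal/mol above the complex of the two partners, with C4-C6 at 2.53 Å (bond order 0.06), O9-C8 at 2.59 Å (0.05).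

The next thing to look for is the top of the profile. As located on this path, the transition state comes at 29% of the stretch of the path in which the bonds change. At that place the two contacts are again what to inspect: at 29% of the stretch of the path in which the bonds change the electronic energy at B3LYP-D3(BJ)/def2-SVP in the gas phase is 19.0 kcal/mol above the complex of the two partners, with C4-C6 at 2.19 Å (bond order 0.31), O9-C8 at 2.36 Å (0.20). Judged by how far the bond changes have come, the transition state is early.

How does each of the two new bonds move through its own change? For the carbon-carbon bond, C4-C6 reaches half of its change at 41% of the stretch of the path in which the bonds change. For the oxygen-carbon bond, O9-C8 reaches half of its change at 54% of that stretch. On the question of an intermediate, the path runs in one stage.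

Now the height. The optimised saddle point corresponds to a barrier of 19.0 kcal/mol in electronic energy above the complex of the two partners at B3LYP-D3(BJ)/def2-SVP in the gas phase. A single-point energy on the same geometries yields a barrier of 21.1 kcal/mol in electronic energy above the complex of the two partners at ωB97M-V/def2-TZVP//B3LYP-D3(BJ)/def2-SVP in the gas phase.

What remains is the product end, where the ring is to be inspected through the same two bonds: at 99% of the stretch of the path in which the bonds change the electronic energy at B3LYP-D3(BJ)/def2-SVP in the gas phase is 27.6 kcal/mol below the complex of the two partners, with C4-C6 at 1.53 Å (bond order 0.98), O9-C8 at 1.62 Å (0.80).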